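`c1ccc([C:5](=[O:6])[N-:8][N+:9]#[C:7]c2ccoc2)cc1`

A phenyl group sits on the carbonyl carbon C5, and a furan ring sits on C7, attached through a ring carbon that has no bond to the furan oxygen: `c1ccc([C:5](=[O:6])[N-:8][N+:9]#[C:7]c2ccoc2)cc1>>c1ccc(-[c:5]2[o:6][c:7](-c3ccoc3)[n:9][n:8]2)cc1`. The step drawn here, read from left to right, is a ring closure of an N-acyl nitrile imine to a 1,3,4-oxadiazole.

The reactant, `[O:6]=[C:5]([N-:8][N+:9]#[C:7]c1ccoc1)c1ccccc1`, has an open chain of four atoms between its two rings, running C5, N8, N9, C7. The carbonyl oxygen O6 is joined to C5 by a double bond, and C5 has the phenyl carbon and N8 as its other two neighbours. N8 is joined to C5 by a single bond and carries the formal negative charge. Its neighbour N9 carries the formal positive charge and is joined to C7 by a triple bond. C7 has two neighbours as drawn, N9 and the furan carbon, and bears no hydrogen. The two formal charges cancel, and the molecule is neutral overall.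

Counting along the chain from O6 through C5, N8 and N9 to C7 gives five atoms, with O6 and C7 at its two ends. C7-O6 forms, and this closes the chain into a ring of five atoms. No bond breaks in the structures as drawn, and no atom enters or leaves. C5-O6 drops to a single bond. N8-C5 rises to a double bond. C7-N9 changes from the triple bond of the reactant to a ring bond of the product. The product, `c1ccc(-[c:5]2[n:8][n:9][c:7](-c3ccoc3)[o:6]2)cc1`, is a neutral ring in which O6 links C5 and C7, with the phenyl group on C5 and the furan ring on C7.

Both barriers are electronic energies in the gas phase, counted from the reactant at its lowest located minimum, on geometries from B3LYP-D3(BJ)/def2-SVP. At B3LYP/def2-SVP this step's barrier is 7.7 kcal/mol, at B3LYP-D3(BJ)/def2-SVP 6.6 kcal/mol: a move by -1.1 kcal/mol. The 44 steps of its class computed alike show -1.2 kcal/mol in the median for that change, eight of ten between -1.3 kcal/mol and -0.9 kcal/mol: this step lies inside that span. The barrier at B3LYP/def2-SVP with the class's median added came within 0.3 kcal/mol of the barrier at B3LYP-D3(BJ)/def2-SVP in eight of ten or more of these steps: allow for as much on a next step of the class. For this step too the sum came within the allowance: 6.5 kcal/mol, 0.1 kcal/mol from its barrier at B3LYP-D3(BJ)/def2-SVP.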